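In `C[O:2][CH:7](N)[CH2:5][CH2:8]N>>C[O:2][CH2:5][CH:7](N)[CH2:8]N`, the bonds C7-C8 and C5-O2 have to be made, and the bonds C5-C8 and C7-O2 have to be broken. The class of this step gathers steps that start from one molecule, drawn from two public data sets and recomputed at one level, in each of which, as here, a carbon-carbon bond forms, a carbon-oxygen bond forms, a carbon-carbon bond breaks and a carbon-oxygen bond breaks. Of a structure only the changing bonds, and which of them have an atom in common, decide on membership; 10 non-hydrogen atoms is the largest member's size. The reactant, `C[O:2][CH:7](N)[CH2:5][CH2:8]N`, is an open-chain diamine with one methoxy group and no ring. Its three-carbon chain runs from C7 through C5 to C8. C7 is an end of that chain and bears the methoxy oxygen O2, an amino group and one hydrogen, which makes it the one carbon bonded to both oxygen and nitrogen. C5 is a methylene carbon that links C7 to C8. C8 is a methylene carbon at the other end, and it bears the second amino group. O2 carries a methyl group on its other side. No atom in either structure has a formal charge. The bond C5-C8 that breaks joins the two methylene carbons, and the bond C7-O2 that breaks joins the methoxy oxygen to the carbon bearing nitrogen. At the saddle point the reacting atoms O2, C7, C8 and C5 form a ring of four atoms. What is new in the product, `C[O:2][CH2:5][CH:7](N)[CH2:8]N`, is an open chain with C7 as its inner carbon: the two amino groups now stand on the neighbouring carbons C7 and C8, and the methoxy group stands on the methylene carbon C5 at the chain's end. B3LYP-D3(BJ)/def2-SVP for energies, geometries and harmonic frequencies alike, an ideal gas at 298.15 K and 1 atm; in this class one molecule passes through the saddle point, and barriers count from the minimum at the reactant end of the path. To reach a free energy of activation the electronic barrier is corrected for zero-point energy, for thermal enthalpy and, through minus the temperature times its change, for entropy. This step's barrier goes from 89.7 kcal/mol in electronic energy to 83.8 kcal/mol in free energy: by -5.9 kcal/mol. By itself the entropy term is -1.4 kcal/mol: on one molecule's way to the saddle point, translation and nearly all rotation stay as they were. 92 steps of the class are counted: their median correction is -4.9 kcal/mol, and four of five run from -6.5 kcal/mol to -2.4 kcal/mol; this step's correction lies inside that range. The rule to carry over: electronic barrier less 4.9 kcal/mol gives the barrier in free energy, within 2.5 kcal/mol for at least four in five counted steps. 89.7 kcal/mol less 4.9 kcal/mol leaves 84.8 kcal/mol; computed: 83.8 kcal/mol; the gap, 1.0 kcal/mol, lies inside the margin.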